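One group is changed between the two reactions: a hydrogen on the benzene ring of the hydrogen member is replaced by an oxazol-2-yl group in the other member. That group is a five-membered ring with one nitrogen and one oxygen, bonded to the benzene ring through the carbon between them. The two reactions as drawn are `CS[C:8](=[S:4])[O:2][c:6]1ccc(-c2ncco2)cc1>>CS[C:8]([S:4][c:6]1ccc(-c2ncco2)cc1)=[O:2]` and `CS[C:8](=[S:4])[O:2][c:6]1ccccc1>>CS[C:8]([S:4][c:6]1ccccc1)=[O:2]`.

What happens in each? In the reactant, C8 holds a sulfur-bound methyl group, S4 by a double bond, and O2, and O2 carries the benzene ring at C6. The ring now moves from oxygen to sulfur: C6-S4 forms and C6-O2 breaks. O2-C8 rises to a double bond, and C8-S4 drops to a single bond.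

Where does the change sit? The oxazol-2-yl group stands on the ring carbon opposite C6. It stands neither on a reacting atom nor next to one. What does a group at this position do to the barrier, and what does the transition state of each member look like?

The barrier comes next, and what follows is electronic energy at ωB97M-V/def2-TZVP on geometries from B3LYP-D3(BJ)/def2-SVP in the gas phase, with each barrier counted from the reactant at its lowest located minimum, wherever nothing else is named. In the calculation, from the hydrogen member to the oxazol-2-yl member the barrier in electronic energy above the reactant at its lowest located minimum at ωB97M-V/def2-TZVP//B3LYP-D3(BJ)/def2-SVP in the gas phase goes down by 1.2 kcal/mol, from 41.9 kcal/mol to 40.7 kcal/mol.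

Now the transition states, for which bond orders are Wiberg bond orders in the IAO basis, at B3LYP-D3(BJ)/def2-SVP. The change sits on the ring that contains C6, and C6-O2 ties this ring to O2 in the reactant. How far has C6-O2 broken in each member? And how far has C6-S4, the bond that ties the ring to S4 in the product, formed? The two members are about the same in the mean share of their change in bond order that the two forming and breaking bonds have made, the share of its change in bond order that C6-S4 has made, the share of its change in bond order that C6-O2 has made and the synchronicity, all at the transition state.

Within the oxazol-2-yl member, how do these two bonds stand against each other? C6-O2 and C6-S4 are about equally far along at the transition state of the oxazol-2-yl member.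

Where does the saddle point lie on the path between reactant and product? The transition state is central in both members.

Where does the step end? On the computed surface, the reaction energy in electronic energy between the reactant and the product, each at its lowest located minimum at ωB97M-V/def2-TZVP//B3LYP-D3(BJ)/def2-SVP in the gas phase for the hydrogen member, -14.7 kcal/mol, and that for the oxazol-2-yl member, -14.6 kcal/mol, are about the same.

How do the barriers read at the level of the geometries? The calculation finds that the barrier in electronic energy above the reactant at its lowest located minimum at B3LYP-D3(BJ)/def2-SVP in the gas phase for the hydrogen member, 40.4 kcal/mol, and that for the oxazol-2-yl member, 39.5 kcal/mol, are about the same.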